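The bonds that change are those of `CO[C@@H:9]1[CH:5]=[C:3](c2ccoc2)[C:2]1=O>>CO/[CH:9]=[CH:5]\[C:3](c1ccoc1)=[C:2]=O`: C2-C9 breaks, C2-C3 rises to a double bond, C5-C9 rises to a double bond, and C3-C5 drops to a single bond. In the drawn reactant the ring runs through C2, C3, C5 and C9; C9 carries the methoxy group, C3 carries the furyl group and C2 carries the carbonyl oxygen. One bond is lost, and the other three change their order.

As drawn, from left to right, this step is an electrocyclic ring opening of a cyclobutenone to a vinylketene.

Three questions stand open for this one saddle point. How high does it lie above the reactant? Does that height stay the same from one kind of energy to the next? From which minimum does the count start?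

Throughout, the level is ωB97M-V/def2-TZVP//B3LYP-D3(BJ)/def2-SVP in the gas phase and the energies are given in electronic energy, unless something else is named; a barrier is counted from the reactant at its lowest located minimum. The calculation gives the step a barrier in electronic energy above the reactant at its lowest located minimum at ωB97M-V/def2-TZVP//B3LYP-D3(BJ)/def2-SVP in the gas phase that comes to 38.5 kcal/mol. That figure is the bare electronic one, and the other kinds of energy enter one at a time.

Zero-point energy comes in next, and the step then carries a barrier in electronic energy with zero-point energy above the reactant at its lowest located minimum at ωB97M-V/def2-TZVP//B3LYP-D3(BJ)/def2-SVP in the gas phase that comes to 36.8 kcal/mol. Going from electronic energy to electronic energy with zero-point energy at B3LYP-D3(BJ)/def2-SVP in the gas phase lowers the barrier, counted from the reactant at its lowest located minimum, by 1.6 kcal/mol. Enthalpy is the next kind, and here the step carries a barrier in enthalpy above the reactant at its lowest located minimum at ωB97M-V/def2-TZVP//B3LYP-D3(BJ)/def2-SVP in the gas phase that comes to 36.8 kcal/mol. Going from electronic energy to enthalpy at B3LYP-D3(BJ)/def2-SVP in the gas phase lowers the barrier, counted from the reactant at its lowest located minimum, by 1.7 kcal/mol.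

The free energy of activation is the difference in Gibbs free energy between the transition state and the reactant, at a stated temperature and standard state. For this step the free energy comes out as a barrier in free energy (harmonic, 1 atm) above the reactant at its lowest located minimum at ωB97M-V/def2-TZVP//B3LYP-D3(BJ)/def2-SVP in the gas phase that comes to 36.9 kcal/mol. Going from electronic energy to free energy (harmonic, 1 atm) at B3LYP-D3(BJ)/def2-SVP in the gas phase lowers the barrier, counted from the reactant at its lowest located minimum, by 1.6 kcal/mol.

Two further choices remain inside the free energy: the treatment of the low modes and the standard state. The treatment of the low modes brings a barrier in free energy (low modes after Grimme, 1 atm) above the reactant at its lowest located minimum at ωB97M-V/def2-TZVP//B3LYP-D3(BJ)/def2-SVP in the gas phase that comes to 36.9 kcal/mol. The standard state brings a barrier in free energy (harmonic, 1 M) above the reactant at its lowest located minimum at ωB97M-V/def2-TZVP//B3LYP-D3(BJ)/def2-SVP in the gas phase that comes to 36.9 kcal/mol. With both choices made, the step carries a barrier in free energy (low modes after Grimme, 1 M) above the reactant at its lowest located minimum at ωB97M-V/def2-TZVP//B3LYP-D3(BJ)/def2-SVP in the gas phase that comes to 36.9 kcal/mol.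

There remains the zero of the count. Every barrier so far starts from the reactant at its lowest located minimum. The path itself begins at a minimum at its reactant end, a starting point of its own. Here the step has a barrier in electronic energy above the minimum at the reactant end of the path at ωB97M-V/def2-TZVP//B3LYP-D3(BJ)/def2-SVP in the gas phase that comes to 36.9 kcal/mol.

The path ends at `CO/C=C\C(=C=O)c1ccoc1`. The step shows a reaction energy in electronic energy between the minima at the two ends of the path at ωB97M-V/def2-TZVP//B3LYP-D3(BJ)/def2-SVP in the gas phase that comes to 1.7 kcal/mol. The step also shows a reaction energy in electronic energy between the minima at the two ends of the path at B3LYP-D3(BJ)/def2-SVP in the gas phase that comes to -0.8 kcal/mol.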